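Start with the drawing: `CC[C:2]#[N+:6][CH2-:4].Cl[C:9]#[CH:1]>>CC[C:2]1=[N:6][CH2:4][C:9](Cl)=[CH:1]1`. In the first molecule C2 carries the ethyl group and is triple-bonded to N6, N6 bears the formal positive charge, and C4 next to it is a methylene end with the formal negative charge. In the second molecule C9 carries the chlorine and C1 carries a hydrogen. What has to be known is which atoms meet. C2-C1 forms and C4-C9 forms, so the ethyl-bearing carbon joins the hydrogen-bearing alkyne carbon, and the methylene end joins the chlorine-bearing one. The product holds a five-membered ring of C2, N6, C4, C9 and C1, and C1-C9 and C2-N6 are drawn double there, where the starting molecules have them triple. The step drawn here, read from left to right, is a 1,3-dipolar cycloaddition of a nitrile ylide to an alkyne.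

The saddle point and the minima on both sides were optimised at B3LYP-D3(BJ)/def2-SVP, and each other level named below is a single point on those geometries. A sceptic asks two things. How high is the barrier? And how much of that figure belongs to the level it was taken at?

Here the level is B3LYP-D3(BJ)/def2-SVP in the gas phase, energies are told in electronic energy and a barrier is measured from the separated molecules, save where something else is named. For the height of the saddle point, the calculation gives a 4.9 kcal/mol barrier in electronic energy above the separated molecules at B3LYP-D3(BJ)/def2-SVP in the gas phase. What does a fresh single point report on the same structures? One candidate brings a 9.7 kcal/mol barrier in electronic energy above the separated molecules at B3LYP/def2-SVP//B3LYP-D3(BJ)/def2-SVP in the gas phase. With another basis set, the figure is a 3.2 kcal/mol barrier in electronic energy above the separated molecules at B3LYP-D3(BJ)/6-31G(d)//B3LYP-D3(BJ)/def2-SVP in the gas phase. Two further levels remain to be heard. The first of them reports a 7.2 kcal/mol barrier in electronic energy above the separated molecules at ωB97M-V/def2-TZVP//B3LYP-D3(BJ)/def2-SVP in the gas phase. The second brings an 8.6 kcal/mol barrier in electronic energy above the separated molecules at ωB97X-D/def2-TZVP//B3LYP-D3(BJ)/def2-SVP in the gas phase.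

What of the two ends of the step, the separate molecules and the ring? Each level has to be asked on its own. The starting figure is a reaction energy that comes to -101.1 kcal/mol in electronic energy between the separate, relaxed molecules of the two sides at B3LYP-D3(BJ)/def2-SVP in the gas phase. Beside it stands a reaction energy that comes to -95.6 kcal/mol in electronic energy between the separate, relaxed molecules of the two sides at B3LYP/def2-SVP//B3LYP-D3(BJ)/def2-SVP in the gas phase. Then comes a reaction energy that comes to -106.2 kcal/mol in electronic energy between the separate, relaxed molecules of the two sides at B3LYP-D3(BJ)/6-31G(d)//B3LYP-D3(BJ)/def2-SVP in the gas phase. The next entry is a reaction energy that comes to -104.6 kcal/mol in electronic energy between the separate, relaxed molecules of the two sides at ωB97M-V/def2-TZVP//B3LYP-D3(BJ)/def2-SVP in the gas phase. The last is a reaction energy that comes to -103.6 kcal/mol in electronic energy between the separate, relaxed molecules of the two sides at ωB97X-D/def2-TZVP//B3LYP-D3(BJ)/def2-SVP in the gas phase.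

How wide is each gap in the barrier, counted against the level on which the structures were found? Take the levels in the same order. With B3LYP-D3(BJ)/def2-SVP as the reference, B3LYP/def2-SVP//B3LYP-D3(BJ)/def2-SVP gives a barrier, counted from the separated molecules, that is 4.8 kcal/mol higher, in electronic energy in the gas phase. Turning to the other basis set, with B3LYP-D3(BJ)/def2-SVP as the reference, B3LYP-D3(BJ)/6-31G(d)//B3LYP-D3(BJ)/def2-SVP gives a barrier, counted from the separated molecules, that is 1.7 kcal/mol lower, in electronic energy in the gas phase. With B3LYP-D3(BJ)/def2-SVP as the reference, ωB97M-V/def2-TZVP//B3LYP-D3(BJ)/def2-SVP gives a barrier, counted from the separated molecules, that is 2.3 kcal/mol higher, in electronic energy in the gas phase. And lastly, with B3LYP-D3(BJ)/def2-SVP as the reference, ωB97X-D/def2-TZVP//B3LYP-D3(BJ)/def2-SVP gives a barrier, counted from the separated molecules, that is 3.7 kcal/mol higher, in electronic energy in the gas phase.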